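At the reactant end of the path stand two partners. One is `[NH2+:3]=[C-:2]O`: its carbon, C2, carries a hydroxyl group and a formal negative charge, and a double bond joins it to N3, which carries two hydrogens and a formal positive charge. The other is the isocyanate `C[CH:6](C)[N:7]=[C:8]=O`: its nitrogen N7 is bonded to C6, the central carbon of an isopropyl group, and double-bonded to C8, which in turn is double-bonded to an oxygen. The reaction as drawn is `O[C-:2]=[NH2+:3].C[CH:6](C)[N:7]=[C:8]=O>>C[CH:6](C)[C:8](=O)/[N:7]=[C:2](\O)[NH2:3]`.

Reading the two sides against each other gives the list of changes. C2-N7 forms, C6-C8 forms, and C6-N7 breaks. C2-N3 drops to a single bond, and C8-N7 drops to a single bond, while the new link between C2 and N7 is drawn as a double bond. N7 thus has two neighbours on either side of the equation: C6 and C8 on the left, C2 and C8 on the right. On the left, C8 has two neighbours, N7 and the oxygen; on the right it has three, with C6 as the new one, so the isopropyl group has moved from nitrogen to carbon. C6 keeps its hydrogen and its two methyl groups, C2 keeps its hydroxyl group, N3 keeps its two hydrogens, and the product side carries no formal charge.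

The equation leaves the course of these changes open. Does C6 let go of N7 while C2 is still distant, does C2 attach to N7 while C6 is still there, or do the bonds change together? Where along the path does the transition state lie, and how high does it stand?

To follow the path, the bonds that form or break are read by length and by bond order; the bond orders are of Wiberg's kind, in the IAO basis. Unless something else is named, an energy here is an electronic energy at B3LYP-D3(BJ)/def2-SVP in the gas phase, and a barrier is counted from the complex of the two partners. Three atom pairs are the ones to watch: C2 and N7, C6 and C8, C6 and N7. A stop on the climb shows where these atoms stand. At 24% of the stretch of the path in which the bonds change the electronic energy at B3LYP-D3(BJ)/def2-SVP in the gas phase is 43.0 kcal/mol above the complex of the two partners, with C2-N7 at 2.37 Å (bond order 0.08), C6-C8 at 2.07 Å (0.13), C6-N7 at 1.79 Å (0.66).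

The next thing to look for is the highest point of the path. The transition state comes at 52% of the stretch of the path in which the bonds change, and judged by how far the bond changes have come, the transition state is central. In the calculation the saddle point presents a 61.1 kcal/mol barrier in electronic energy above the complex of the two partners at B3LYP-D3(BJ)/def2-SVP in the gas phase. Beside it stands a 62.7 kcal/mol barrier in electronic energy above the complex of the two partners at ωB97M-V/def2-TZVP//B3LYP-D3(BJ)/def2-SVP in the gas phase.

There remains the question of sequence among the bonds. Along the path the bonds change in one stage, and along the path C2-N7 lags behind C6-N7. Each bond's midpoint locates it on the stretch: C6-N7 is half changed at 40% of the stretch of the path in which the bonds change, C6-C8 is half changed at 60% of that stretch, and C2-N7 is half changed at 71% of that stretch. At the transition state, C6-N7 is further along than C2-N7, and at the transition state, C6-C8 is less advanced than C6-N7.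

What remains to be seen is how the three atom pairs stand on the far side of the saddle point. At 97% of the stretch of the path in which the bonds change the electronic energy at B3LYP-D3(BJ)/def2-SVP in the gas phase is 2.4 kcal/mol below the complex of the two partners, with C2-N7 at 1.43 Å (bond order 1.47), C6-C8 at 1.66 Å (0.88), C6-N7 at 2.42 Å (0.02). At 97% of that stretch the path is not yet at its end: the energy there lies 37.4 kcal/mol above the minimum at the product end of the path. For the whole step the calculation gives a reaction energy of -39.8 kcal/mol in electronic energy between the minima at the two ends of the path at B3LYP-D3(BJ)/def2-SVP in the gas phase.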